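For `c1cccc(-c2nc3c(cc([c:7]([Cl:9])c3)Cl)nc2-c2ccccc2)c1.c1c[c:3](ccc1)[O-:4]>>[Cl-:9].[c:3]1([O:4][c:7]2c(cc3c(nc(-c4ccccc4)c(n3)-c3ccccc3)c2)Cl)ccccc1`, how large is the barrier, and what do the two bonds at the reacting carbon look like at the transition state?

The drawing shows an attack of an anionic nucleophile at a halogen-bearing aromatic carbon.

Reading the drawing: C7-O4 forms and Cl9-C7 breaks, one new bond and one lost, both at C7. The formal negative charge is on O4 among the reactants and on Cl9 among the products. C7 belongs to a six-membered carbon ring fused to a second six-membered ring with two nitrogens, and that second ring carries two phenyl groups. One ring neighbour of C7 bears the other chlorine, which stays in place in the product; the other neighbour bears hydrogen. On the phenoxide, O4 is bonded to C3.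

Open points. How long are the two bonds at C7 in the transition state? What are their bond orders there? Which partner gives electrons?

Geometry comes next. In the reactant the calculation yields Cl9-C7 at 1.74 Å at the path's start. The saddle point shows 1.78 Å for C7-O4 and 1.77 Å for Cl9-C7 at the saddle. In the product the optimised structure has a C7-O4 distance of 1.38 Å at the product end of the path.

Now bond orders. A note on terms: GFN2-xTB supplied charges and Wiberg bond orders. The two bonds at C7 come out as C7-O4 with a bond order of 0.50 at the transition state and Cl9-C7 with a bond order of 0.92. On the other side of O4, the saddle point has C3-O4 with a bond order of 1.16.

And the electrons? The phenoxide has given up charge at the saddle point, and the substrate has taken up charge at the transition state.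

Now the height. For the energies, values are gas-phase electronic energy, measured from the partners' complex, where nothing else is named. The neural network potential OrbMol v2 gave both geometries and energies. This step carries a barrier of 15.7 kcal/mol. For the step as a whole the calculation finds a reaction energy of -19.1 kcal/mol, from one end of the path to the other, with the products together as one complex. The path was followed from a single starting conformer. The potential was built to copy ωB97M-V in def2-TZVPD. To match DFT on like steps, the energy of the saddle point was lowered by three tenths of a kcal/mol.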